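Look at which groups sit on the reacting atoms as you read this reaction: `CC(=O)[C:6]#[N+:2][O-:3].FC(F)(F)[C:1]#[CH:9]>>CC(=O)[c:6]1[n:2][o:3][c:1](C(F)(F)F)[cH:9]1`. The step drawn here, read from left to right, is a 1,3-dipolar cycloaddition of a nitrile oxide to an alkyne.

What does C6 carry? An acetyl group: a carbonyl carbon bearing a methyl group is bonded directly to C6, and this is the one substituent on that atom. The remaining bond of C6 is a triple bond to N2. N2 carries a formal positive charge, and O3, singly bonded to N2, carries a formal negative charge. So the nitrile oxide offers you a chain of three atoms, C6, N2 and O3, and the two ends of that chain are C6 and O3.

Now the alkyne. What sits on its two carbons? C1 bears a trifluoromethyl group, three fluorines on one carbon, and C9 bears a hydrogen. C1 and C9 are joined by a triple bond.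

Which end meets which? Read the labels on the right-hand side. C6-C9 forms, so the carbon with the acetyl group is joined to the carbon with the hydrogen. O3-C1 forms, so the oxygen is joined to the carbon with the trifluoromethyl group. Those are the two new bonds, and every atom of both molecules stays in the product.

And what has become of the old bonds? C6-N2 and C9-C1, each drawn triple on the left, are ring bonds on the right, and N2-O3 is a ring bond too. What you have is a new ring of five atoms, C6, N2, O3, C1 and C9, drawn with no formal charge on any atom. C6 still bears the acetyl group, C1 the trifluoromethyl group and C9 its hydrogen, while N2 and O3 bear no substituent.

In this class two molecules meet at the saddle point; level, geometries and harmonic frequencies: B3LYP-D3(BJ)/def2-SVP, gas phase; both barriers count from the separated molecules. Zero-point energy is what a molecule's vibrations keep at absolute zero; a barrier takes in its change from starting point to saddle point. A correction of +0.5 kcal/mol leads from 5.0 kcal/mol in electronic energy to 5.5 kcal/mol with zero-point energy. In the 118 reactions counted for this class the median correction is +0.6 kcal/mol, four in five from +0.3 kcal/mol to +1.0 kcal/mol. For a further reaction of the class: its electronic barrier plus 0.6 kcal/mol, margin 0.4 kcal/mol: enough in at least four of five counted reactions. Here: 5.6 kcal/mol by the sum, 5.5 kcal/mol by the calculation: 0.1 kcal/mol apart, inside the margin.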